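`C[n:7]1[n:5][n:3][c:8](-c2ccc(C#N)cc2)[n:9]1`

Notes to self on this one. The ring has five members: N7, N5, N3, C8 and N9. N7 carries the methyl group. C8 carries a phenyl ring with a cyano group at its para position. In the ring, N7 is joined to N5 and N9, and C8 is joined to N3 and N9. As drawn: `C[n:7]1[n:5][n:3][c:8](-c2ccc(C#N)cc2)[n:9]1>>C[N-:7][N+:9]#[C:8]c1ccc(C#N)cc1.[N:5]#[N:3]`.

The step drawn here, read from left to right, is a loss of dinitrogen from a 2,5-disubstituted tetrazole to a nitrile imine.

Two bonds break, C8-N3 and N7-N5, and N5 leaves with N3 as dinitrogen. In the open chain that stays behind, N9 sits between N7 and C8, with a formal negative charge on N7 and a formal positive charge on N9.

The forecaster reasoned that nothing forms between the fragments. It thought the whole cost would lie in tearing open the ring and building the nitrile imine. It expected the triple bond between N5 and N3 to repay part of that cost. It judged the step to be a thermally demanding fragmentation. The forecaster judged N7-N5 to be the weaker link. It reasoned that stretching N7-N5 would let N5-N3 begin to take on triple-bond character while C8-N3 stayed intact. It expected C8-N3 to follow as the dinitrogen departed. It pictured one transition state with no intermediate, which would make the path a single stage. The forecaster reasoned that the ring would have to be substantially opened before the triple bond paid off, and it judged the products to be not much lower in energy than the reactant. It concluded that the transition state would be central.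

Now the path. Unless something else is named, an energy here is an electronic energy at B3LYP-D3(BJ)/def2-SVP in the gas phase, and a barrier is counted from the minimum at the reactant end of the path. By bond order is meant the Wiberg bond order in the IAO basis, by charge the IAO charge.

Take C8-N3 and N7-N5: at 26% of the stretch of the path in which the bonds change the electronic energy at B3LYP-D3(BJ)/def2-SVP in the gas phase is 29.8 kcal/mol above the minimum at the reactant end of the path, with C8-N3 at 1.40 Å (bond order 1.13), N7-N5 at 1.87 Å (0.69).

Where does the transition state lie? The transition state lies at 58% of the stretch of the path in which the bonds change. The blind forecast that the transition state would be central does not hold: judged by how far the bond changes have come at the transition state, 70% on average (under 40% early, over 60% late), the transition state is late; the per cent of the stretch says where it lies on the way, which is another measure.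

The climb to the transition state comes out as a 52.6 kcal/mol barrier in electronic energy above the minimum at the reactant end of the path at ωB97M-V/def2-TZVP//B3LYP-D3(BJ)/def2-SVP in the gas phase. The calculation also has a 44.2 kcal/mol barrier in electronic energy above the minimum at the reactant end of the path at B3LYP-D3(BJ)/def2-SVP in the gas phase. The blind forecast of 38.0 kcal/mol for the barrier in electronic energy above the minimum at the reactant end of the path at B3LYP-D3(BJ)/def2-SVP in the gas phase was 6.2 kcal/mol too low.

Do the two bonds change together or one after the other? The blind forecast that N7-N5 would change before C8-N3 along the path holds: along the path C8-N3 lags behind N7-N5. N7-N5 reaches half of its change at 29% of the stretch of the path in which the bonds change, and C8-N3 reaches half of its change at 51% of that stretch. For the shape of the path, the blind forecast that the path would run in one stage holds: along the path the bonds change in one stage.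

Now C8-N3 and N7-N5 once more: at 76% of the stretch of the path in which the bonds change the electronic energy at B3LYP-D3(BJ)/def2-SVP in the gas phase is 39.6 kcal/mol above the minimum at the reactant end of the path, with C8-N3 at 2.13 Å (bond order 0.20), N7-N5 at 2.35 Å (0.15).

The point at 76% of that stretch is not the path's end: its energy stands 14.3 kcal/mol above the minimum at the product end of the path. The step has a reaction energy of 25.3 kcal/mol in electronic energy between the minima at the two ends of the path at B3LYP-D3(BJ)/def2-SVP in the gas phase. At this level the products lie well above the reactant, higher than the forecaster had judged.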